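Start at the reacting atoms of `c1cc([N:2]=[C:4]=[N:3]c2ccoc2)co1`. C4 carries no substituent of its own, just its two double bonds, to N2 and to N3. N2 and N3 each carry a furan ring, bonded through a ring carbon that has no direct bond to the ring oxygen. Each of these rings has five atoms, one of them oxygen. The partner is acetic acid, `C[C:10](=[O:7])[OH:1]`: C10 bears a methyl group, a double bond to O7 and a single bond to O1, and O1 carries H1. On the product side stands `C[C:10]([O:7]/[C:4]([NH:2]c1ccoc1)=[N:3]\c1ccoc1)=[O:1]`.

The step drawn here, read from left to right, is an addition of a carboxylic acid to a carbodiimide over a ring of six, giving the O-acylisourea.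

Two bonds are new on the product side. C4-O7 forms, joining the carbonyl oxygen of the acid to the central carbon of the carbodiimide. N2-H1 forms as well. O1-H1 breaks, and H1 passes from O1 to N2. N2-C4 drops to a single bond. On the acid side, O7-C10 drops to a single bond and C10-O1 rises to a double bond, which makes O1 the carbonyl oxygen of the product and O7 the link between C4 and C10. In the product, C4 carries O7, N2 and a double bond to N3. N2 carries the former H1 and one furan ring, while N3 carries the other furan ring and no hydrogen.

The energies are electronic, in the gas phase; both levels are run on one set of geometries, from B3LYP-D3(BJ)/def2-SVP; each reaction energy is taken between the separate, relaxed molecules of the two sides.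

This step's reaction energy is -15.4 kcal/mol at B3LYP/def2-SVP and -21.6 kcal/mol at B3LYP-D3(BJ)/def2-SVP: the reaction energy shifts by -6.2 kcal/mol.

Among the 49 steps counted for this class, shifts run from -6.6 kcal/mol to -4.8 kcal/mol in eight cases of ten, with a median of -5.4 kcal/mol; among those counted, this step lies inside that span.

Given a further step of the class, the reaction energy at B3LYP-D3(BJ)/def2-SVP is estimated as the one at B3LYP/def2-SVP less 5.4 kcal/mol, allowing 1.2 kcal/mol, that span's farthest reach from its median; such a margin covers the move from one level to the other and says nothing of the error left at the second.

Worked on this step, -15.4 kcal/mol less 5.4 kcal/mol makes -20.8 kcal/mol; the value computed at B3LYP-D3(BJ)/def2-SVP is -21.6 kcal/mol, 0.8 kcal/mol away, inside the margin.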